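`C[C:2](=[O:7])[C@@:6](C)(O)[O:5]N`

The bonds to account for, C2-O5, C6-O7, C6-O5 and C2-O7, all stand in one drawing: `C[C:2](=[O:7])[C@@:6](C)(O)[O:5]N>>C[C@@:2]1([O:5]N)[O:7][C@@:6]1(C)O`. Two carbon-oxygen bonds form, a carbon-oxygen bond breaks and a carbon-oxygen double bond becomes a single bond: this step and the other members of its class, steps that start from one molecule, taken from two public data sets and computed anew, share this pattern of bonds. In the steps of one class the same bonds change and the same ones share an atom; the members have at most 10 non-hydrogen atoms.

The reactant is a ketone with a neighbouring carbon that carries three oxygen and carbon groups. C2 bears a methyl group, the double bond to O7 and a single bond to C6. C6 bears a methyl group, a hydroxyl group and O5, and O5 in turn bears an amino group through its bond to nitrogen. Of the two oxygens on C6, O5 is the one whose bond breaks. Both sides are neutral as drawn, with no formal charge on any atom. The C6-O5 bond breaks and the new bond C2-O5 forms, which puts O5 with its amino group on the carbonyl carbon. C2-O7 drops to a single bond, and O7 takes on a second carbon as C6-O7 forms. At the saddle point C2, O5, C6 and O7 form a ring of four atoms. The product is an epoxide: C2, C6 and O7 make up its new three-membered ring, and C2 now bears O5 next to its methyl group. C2 is a stereocentre in the product, which C6 already was in the reactant.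

Counted from the minimum at the reactant end of the path: electronic energies, gas phase, geometries from B3LYP-D3(BJ)/def2-SVP throughout. At M06-2X/def2-TZVP this step's barrier is 52.5 kcal/mol, at ωB97M-V/def2-TZVP 50.1 kcal/mol: a move by -2.4 kcal/mol. Of its class 72 steps are computed alike: for them that move has a median of -3.0 kcal/mol, and eight of ten lie between -3.9 kcal/mol and -2.4 kcal/mol: this step lies at the upper edge of that span. For a next step computed alike expect the barrier at ωB97M-V/def2-TZVP within 0.9 kcal/mol of its barrier at M06-2X/def2-TZVP plus the class's median: in the class itself that held for eight of ten or more of the steps. Left as it stands, this step's 52.5 kcal/mol at M06-2X/def2-TZVP lies 2.4 kcal/mol from its barrier at ωB97M-V/def2-TZVP; the class's median added gives a sum of 49.5 kcal/mol, 0.6 kcal/mol away: within the allowance. This step is one of the 72 steps counted.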